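We start at the board with what the drawing gives us: `Brc1ccc([C:5]#[N+:3][CH2-:2])cc1.C[N:7]=[CH2:4]>>C[N:7]1[CH2:2][N:3]=[C:5](c2ccc(Br)cc2)[CH2:4]1`. In the one partner, C5 carries a bromophenyl ring and is joined to N3, which bears the formal positive charge. C2 is the methylene end on N3, and it bears the formal negative charge. In the other partner, C4 is a methylene end double-bonded to N7, and N7 carries a methyl group. Two bonds form, C5-C4 and C2-N7. C4-N7 drops to a single bond, and C5-N3 drops from a triple to a double bond. The product `CN1CN=C(c2ccc(Br)cc2)C1` holds a five-membered ring.

As drawn, from left to right, this step is a 1,3-dipolar cycloaddition of a nitrile ylide to an imine.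

Now let us ask what we mean when we say "the barrier" of this step. How high is it? From which point on the energy scale do we count? And what happens to the number when the geometries stay and the level of theory changes?

We need a convention for the first number: energies are given in electronic energy at ωB97M-V/def2-TZVP//B3LYP-D3(BJ)/def2-SVP in the gas phase and a barrier is counted from the separated molecules, unless something else is named. In the calculation the step has a barrier of 5.1 kcal/mol at ωB97M-V/def2-TZVP//B3LYP-D3(BJ)/def2-SVP in the gas phase, in electronic energy, above the separated molecules.

Our zero so far is the pair of separated molecules. The same saddle point also carries a barrier of 10.3 kcal/mol at ωB97M-V/def2-TZVP//B3LYP-D3(BJ)/def2-SVP in the gas phase, in electronic energy, above the complex of the two partners.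

How far apart do the two zeros lie at the level that supplied the geometries? Counted from the complex of the two partners the barrier in electronic energy at B3LYP-D3(BJ)/def2-SVP in the gas phase is 6.8 kcal/mol higher than counted from the separated molecules. Keep basis-set superposition in mind: with a double-zeta basis, partners that sit close use each other's basis functions, so the complex and the saddle point both come out a few kcal/mol too low relative to the separated molecules.

Let us go back to the separated molecules, keep the geometries and change the level of theory. Side by side, the barrier in electronic energy above the separated molecules in the gas phase, always with the saddle point and the minima on both sides as optimised at B3LYP-D3(BJ)/def2-SVP, comes to 2.5 kcal/mol at B3LYP-D3(BJ)/def2-SVP, 7.6 kcal/mol at B3LYP/6-31G(d), 3.2 kcal/mol at M06-2X/6-31G(d), 6.1 kcal/mol at ωB97X-D/def2-TZVP and 5.1 kcal/mol at ωB97M-V/def2-TZVP.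

We can now take the comparisons one at a time, each against the level of the geometries. For the first of them, with B3LYP-D3(BJ)/def2-SVP as the reference, B3LYP/6-31G(d)//B3LYP-D3(BJ)/def2-SVP gives a barrier, counted from the separated molecules, that is 5.1 kcal/mol higher, in electronic energy in the gas phase. The second comparison goes the same way on the board: with B3LYP-D3(BJ)/def2-SVP as the reference, ωB97X-D/def2-TZVP//B3LYP-D3(BJ)/def2-SVP gives a barrier, counted from the separated molecules, that is 3.6 kcal/mol higher, in electronic energy in the gas phase. For the third, with B3LYP-D3(BJ)/def2-SVP as the reference, M06-2X/6-31G(d)//B3LYP-D3(BJ)/def2-SVP moves the barrier, counted from the separated molecules, by no more than 0.7 kcal/mol, in electronic energy in the gas phase: the two values count as about the same.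

Where does the step lead, once the ring has closed? The calculation gives a -64.6 kcal/mol reaction energy at ωB97M-V/def2-TZVP//B3LYP-D3(BJ)/def2-SVP in the gas phase, in electronic energy, between the minima at the two ends of the path. The step shows a -58.1 kcal/mol reaction energy at B3LYP-D3(BJ)/def2-SVP in the gas phase, in electronic energy, between the minima at the two ends of the path.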